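In `[CH2:2]=[S+:1][O-:9].C[C:6]#[C:7]C(F)(F)F>>C[C:6]1=[C:7](C(F)(F)F)[O:9][S:1][CH2:2]1` the groups on and next to the reacting atoms can be read straight from the drawing: two hydrogens on the methylene carbon C2, that methylene and an oxygen on the sulfur S1, a methyl group on the alkyne carbon C6 and a trifluoromethyl group on the alkyne carbon C7. The step drawn here, read from left to right, is a 1,3-dipolar cycloaddition of a sulfine (a thiocarbonyl oxide) to an alkyne. The sulfine `[CH2:2]=[S+:1][O-:9]` is a chain of three atoms, C2, S1 and O9, with sulfur in the middle. C2 is joined to S1 by a double bond and O9 to S1 by a single bond; S1 carries a formal positive charge and O9 a formal negative charge. S1 bears no further group, and the two ends of the chain are a carbon and an oxygen. The alkyne `C[C:6]#[C:7]C(F)(F)F` has C6 and C7 joined by a triple bond, with no hydrogen on either atom. Its two ends differ, one bearing the methyl group and the other the trifluoromethyl group, and the drawn reaction pairs them with the ends of the sulfine in one definite way: the methylene carbon C2 meets the methyl-bearing C6, and the oxygen O9 meets the trifluoromethyl-bearing C7. Two bonds form, C2-C6 and O9-C7. C2-S1 drops to a single bond. C6-C7 drops to a double bond. At the saddle point the reacting atoms C2, S1, O9, C7 and C6 make up a ring of five atoms. The product `C[C:6]1=[C:7](C(F)(F)F)[O:9][S:1][CH2:2]1` is new by its five-membered ring of one sulfur, one oxygen and three carbons, and it carries no formal charges; C6 now bears the methyl group and C2, and C7 bears the trifluoromethyl group and O9. In this class two molecules meet at the saddle point; level, geometries and harmonic frequencies: B3LYP-D3(BJ)/def2-SVP; ideal gases, 298.15 K, 1 atm each; barriers count from the separated molecules. Added here are the changes in zero-point energy and thermal enthalpy and the entropy term, which is minus the temperature times the change in entropy. 13.4 kcal/mol in electronic energy, 26.8 kcal/mol in free energy: a correction of +13.4 kcal/mol. Two molecules become one unit at the saddle point, so free motion turns into vibration: the entropy term alone comes to +12.8 kcal/mol. In the 615 reactions counted for this class the median correction is +13.8 kcal/mol, four in five from +12.6 kcal/mol to +15.3 kcal/mol; here it lies inside that range. For a further reaction of the class: its electronic barrier plus 13.8 kcal/mol, margin 1.5 kcal/mol: enough in at least four of five counted reactions. Here: 13.4 kcal/mol plus 13.8 kcal/mol makes 27.2 kcal/mol, against 26.8 kcal/mol computed: 0.4 kcal/mol apart, inside the margin. Oxidised sulfur needs a larger basis than def2-SVP. This step's electronic barrier is better taken from ωB97M-V/def2-TZVP, which on the same geometries gives 23.1 kcal/mol.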